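I read the drawing of the trifluoromethyl member: `FC(F)(F)[C:8]([CH:1]=[CH2:7])=[CH2:5].Fc1cc(F)cc(C[CH:4]=[O:3])c1>>Fc1cc(F)cc(C[C@@H:4]2[CH2:7][CH:1]=[C:8](C(F)(F)F)[CH2:5][O:3]2)c1`. The diene is `FC(F)(F)[C:8]([CH:1]=[CH2:7])=[CH2:5]`. The trifluoromethyl group sits on C8. C8 is bonded to C1 and to C5. The aldehyde is `Fc1cc(F)cc(C[CH:4]=[O:3])c1`, with its carbonyl between C4 and O3. The difluorophenyl ring hangs from C4 through a methylene link.

I write down what must change. C7-C4 forms. C5-O3 forms. C1-C8 rises to a double bond. C7-C1, C8-C5 and C4-O3 each drop to a single bond. The drawn product has a six-membered ring: O3, C4, C7, C1, C8, C5.

I place the varied group. C8 forms no new bond itself. It stands next to C5, which does. The methyl member carries `C[C:8]([CH:1]=[CH2:7])=[CH2:5]`, with a methyl group on that same C8. The aldehyde stays. That is the one change.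

What would a forecaster make of this from the structures alone? The forecaster reasoned that electrons would flow from the diene into the carbonyl. It argued that the barrier should go with the electron richness of the diene. The forecaster expected the methyl group to push density to the diene ends and to ease the attack of C7 on C4. It expected the trifluoromethyl group to pull density away and to make C7 a poorer nucleophile. The forecaster concluded that the methyl member would have the lower barrier. It guessed a size for that gap as well.

The level is ωB97M-V/def2-TZVP//B3LYP-D3(BJ)/def2-SVP in the gas phase, the energies are given in electronic energy and a barrier is counted from the separated molecules, unless something else is named. The members are compared by their exo transition states, and the endo ones are left out. Direction comes up now. The blind forecast that the methyl member would have the lower barrier does not hold: the barrier in electronic energy above the separated molecules at ωB97M-V/def2-TZVP//B3LYP-D3(BJ)/def2-SVP in the gas phase for the trifluoromethyl member, 22.7 kcal/mol, is lower than that for the methyl member, 25.7 kcal/mol. The gap is next. The blind forecast of 3.0 kcal/mol for the gap by which the methyl member would lie below the other, both barriers taken in electronic energy above the separated molecules at ωB97M-V/def2-TZVP//B3LYP-D3(BJ)/def2-SVP in the gas phase, came out 6.0 kcal/mol too large. I fix the difference for the step: the barrier in electronic energy above the separated molecules at ωB97M-V/def2-TZVP//B3LYP-D3(BJ)/def2-SVP in the gas phase of the trifluoromethyl member lies 3.0 kcal/mol below that of the methyl member. I check a second level too: the barrier in electronic energy above the separated molecules at B3LYP-D3(BJ)/def2-SVP in the gas phase for the methyl member, 19.2 kcal/mol, is higher than that for the trifluoromethyl member, 17.0 kcal/mol.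

I go to the transition states. The group stands next to C5. I take C5-O3 here. C5-O3 at the transition state of the trifluoromethyl member, 1.99 Å, is shorter than that bond at the transition state of the methyl member, 2.07 Å. I turn to the carbon-carbon bond. C7-C4 at the transition state of the methyl member, 2.05 Å, is shorter than that bond at the transition state of the trifluoromethyl member, 2.09 Å.

How far has each forming bond come? The bond orders are of Wiberg's kind, in the IAO basis, at B3LYP-D3(BJ)/def2-SVP. The two members are about the same in the share of its change in bond order that C7-C4 has made and the share of its change in bond order that C5-O3 has made, all at the transition state. I place the saddle point along the path: the transition state is central in both members.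

I look at the product end of the step. The reaction energy in electronic energy between the separate, relaxed molecules of the two sides at ωB97M-V/def2-TZVP//B3LYP-D3(BJ)/def2-SVP in the gas phase for the methyl member, -30.0 kcal/mol, is higher than that for the trifluoromethyl member, -31.6 kcal/mol.

And the C5-O3 distance at the transition state, does it go with the barrier?

In this pair the lower barrier in electronic energy above the separated molecules at ωB97M-V/def2-TZVP//B3LYP-D3(BJ)/def2-SVP in the gas phase goes with the shorter C5-O3 distance at the transition state.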